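Take the reaction as drawn, `C/[CH:3]=[C:1](/C)[N:4]=[C:6]=N>>[H]/N=[C:6]1\[N:4]=[C:1](C)[CH:3]1C`, and look at the groups on the reacting atoms: a methyl group on C1, a methyl group and a hydrogen on C3, and on C6 a terminal nitrogen with its hydrogen. In this step a carbon-carbon bond forms, a carbon-nitrogen single bond becomes a double bond, a carbon-carbon double bond becomes a single bond and a carbon-nitrogen double bond becomes a single bond; the steps of its class, steps that start from one molecule, taken from a public data set and computed anew, all share this pattern of bonds between the same elements. Membership goes by the changing bonds and by which of them share an atom, not by what else the molecule bears; the largest member has 10 non-hydrogen atoms.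

What is the molecule on the left? It is an open chain: the methyl groups stand on the two carbons of the double bond C1-C3, and C1 is joined by a single bond to N4, which opens a carbodiimide unit, with N4 and the terminal nitrogen each double-bonded to C6. Where does the new bond go? C3 and C6 are the two ends of the chain C3, C1, N4, C6, and the C3-C6 bond forms between them. What happens along that chain? C1-C3 drops to a single bond, C1-N4 rises to a double bond, and N4-C6 drops to a single bond. At the saddle point the reacting atoms form a ring of four atoms. What is new in the product? A four-membered ring of drawn single bonds except for C1-N4, with C3 now a saturated carbon bearing its methyl group and its hydrogen, and C6 bearing the terminal nitrogen outside the ring.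

Both barriers count from the minimum at the reactant end of the path, at B3LYP-D3(BJ)/def2-SVP in the gas phase, with geometries and harmonic frequencies of that level; in this class one molecule passes through the saddle point. Vibrations keep half a quantum each even at absolute zero: the zero-point energy; its change on the way to the saddle point goes into the barrier. This step's barrier is 46.9 kcal/mol in electronic energy and 46.2 kcal/mol with zero-point energy: a correction of -0.7 kcal/mol. In the 190 steps counted for this class the median correction is -0.9 kcal/mol, four in five from -1.7 kcal/mol to -0.4 kcal/mol; this step's correction lies inside that range. On a further step of the class take 0.9 kcal/mol off the electronic barrier and keep a margin of 0.8 kcal/mol: that held in at least four of five counted steps. On this step the rule predicts 46.0 kcal/mol, the calculation finds 46.2 kcal/mol, 0.2 kcal/mol away, inside the margin.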